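How far does the barrier of this step shift between two calculations on the same geometries, and what do I allow for on the next step of its kind?

Let us take it slowly and start with the groups in the drawing: `CC[n:6]1[n:1][c:8](-c2ccc(Br)cc2)[o:4][c:7]1=O>>CC[N-:6][N+:1]#[C:8]c1ccc(Br)cc1.O=[C:7]=[O:4]`. The step drawn here, read from left to right, is a loss of carbon dioxide from a 1,3,4-oxadiazol-2(3H)-one to a nitrile imine.

An ethyl group sits on N6, and a para-bromophenyl group sits on C8. C7 carries a carbonyl oxygen outside the ring. O4 and N1 carry no substituent.

The reactant has one five-membered ring. Going round it, N6 is bonded to N1, N1 to C8, C8 to O4, O4 to C7, and C7 back to N6. This places C7 between the ethyl-bearing nitrogen and the ring oxygen, and C8 between the other nitrogen and that same oxygen.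

Two ring bonds break: C8-O4 and N6-C7. These two bonds share no atom, and the ring opens at both of them. C7 departs with O4 and its carbonyl oxygen as carbon dioxide, `O=[C:7]=[O:4]`, in which C7-O4 rises to a double bond and C7 bears two double-bonded oxygens.

The other product is the open chain `CC[N-:6][N+:1]#[C:8]c1ccc(Br)cc1`. What is new in it is the triple bond C8-N1, with a formal positive charge on N1 and a formal negative charge on N6.

Both barriers are electronic energies in the gas phase, counted from the reactant at its lowest located minimum, on geometries from B3LYP-D3(BJ)/def2-SVP. The barrier of this step: 59.4 kcal/mol at M06-2X/def2-TZVP; 60.9 kcal/mol at ωB97M-V/def2-TZVP; the move, +1.5 kcal/mol. Computed alike, 111 steps of its class show a median move of +0.9 kcal/mol; eight of ten of those steps lie between +0.5 kcal/mol and +1.5 kcal/mol: this step lies at the upper edge of that span. On a next step computed alike the M06-2X/def2-TZVP barrier and the class's median together estimate the barrier that ωB97M-V/def2-TZVP would give, allowance 0.6 kcal/mol: in the class itself that held for eight of ten or more of the steps. Left as they are, this step's two barriers are 1.5 kcal/mol apart; the sum with the median, 60.3 kcal/mol, is 0.6 kcal/mol off, within the allowance. This step is one of the 111 steps counted.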